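Start with what sits on the atoms that react. In `[CH2:6]=[N+:2]=[N-:7]` the carbon C6 carries two hydrogens and is otherwise bound only to N2, so it is a plain methylene end. N2 holds the formal positive charge and the terminal N7 the formal negative one, and no further group stands on this chain of three atoms. In `CC(=O)N=[C:5]=[S:1]` the carbon C5 has two neighbours, S1 and a nitrogen, and that nitrogen carries an acetyl group. S1 is terminal and bears nothing else.

Written as one step, the change is `[CH2:6]=[N+:2]=[N-:7].CC(=O)N=[C:5]=[S:1]>>CC(=O)/N=[C:5]1\[N:7]=[N:2][CH2:6][S:1]1`. As drawn, from left to right, this step is a 1,3-dipolar cycloaddition of a diazo compound to an isothiocyanate. This way round at the carbon-sulfur double bond is computed here as a rival to the others; whether partners of these two kinds take it in an experiment is not said here.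

The drawing tells which bonds must change. Two bonds form, C6-S1 and N7-C5, and they close a ring of five atoms: C5, N7, N2, C6 and S1. C6-N2 drops to a single bond, and so does S1-C5. The nitrogen with the acetyl group stays outside the ring, doubly bound to C5 on both sides of the arrow.

To follow the atoms along the path, two conventions are needed. By bond order is meant the Wiberg bond order in the IAO basis. Unless something else is named, an energy here is an electronic energy at B3LYP-D3(BJ)/def2-SVP in the gas phase, and a barrier is counted from the complex of the two partners.

Two pairs of atoms carry the story, C6 with S1 and N7 with C5, each pair unbonded in the drawn reactants. Take these four atoms: at 4% of the stretch of the path in which the bonds change the electronic energy at B3LYP-D3(BJ)/def2-SVP in the gas phase is 12.1 kcal/mol above the complex of the two partners, with C6-S1 at 2.80 Å (bond order 0.05), N7-C5 at 2.54 Å (0.07).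

Where does the transition state lie on this stretch? The transition state comes at 47% of the stretch of the path in which the bonds change.

How high does that saddle point stand? The calculation gives a barrier of 25.2 kcal/mol in electronic energy above the complex of the two partners at B3LYP-D3(BJ)/def2-SVP in the gas phase. Beside it stands a barrier of 25.6 kcal/mol in electronic energy above the complex of the two partners at ωB97M-V/def2-TZVP//B3LYP-D3(BJ)/def2-SVP in the gas phase.

How far have the bond changes come there? Judged by how far the bond changes have come at the transition state, 39% on average (under 40% early, over 60% late), the transition state is early; the per cent of the stretch says where it lies on the way, which is another measure. Along the path the bonds change in one stage.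

Do C6-S1 and N7-C5 change together, or one after the other? Along the path C6-S1 and N7-C5 change together.

And how do they stand against each other at the transition state? At the transition state, C6-S1 and N7-C5 are about equally far along.

Where along the stretch is each bond half changed? C6-S1 is half changed at 54% of the stretch of the path in which the bonds change, and N7-C5 is half changed at 56% of that stretch.

Look again at S1 on C6 and at N7 on C5: at 75% of the stretch of the path in which the bonds change the electronic energy at B3LYP-D3(BJ)/def2-SVP in the gas phase is 13.5 kcal/mol above the complex of the two partners, with C6-S1 at 2.17 Å (bond order 0.77), N7-C5 at 1.76 Å (0.72). The point at 75% of that stretch is not the path's end: its energy stands 20.3 kcal/mol above the minimum at the product end of the path. The step has a reaction energy of -6.8 kcal/mol in electronic energy between the minima at the two ends of the path at B3LYP-D3(BJ)/def2-SVP in the gas phase. With the geometries unchanged, a better level, ωB97M-V/def2-TZVP, gives this step a reaction energy of -16.3 kcal/mol.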